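Student: How far does the barrier of this step differ from one level of theory to another?

Tutor: Let us begin with the drawing, since everything else hangs on it: `C=C[C:9](C(=O)OC)=[N+:5]=[N-:1].CO[C:8]#[C:6]C>>C=C[C@@:9]1(C(=O)OC)[N:5]=[N:1][C:6](C)=[C:8]1OC`. On the left, C9 carries a vinyl group and the ester group, and it is bonded to N5, with N1 at the end of the diazo unit. N5 bears a formal positive charge and N1 a formal negative one. In the other molecule, C8 carries the methoxy group and C6 carries the methyl group. On the right, two new bonds have formed, C9-C8 and N1-C6, and the drawn product holds a five-membered ring of C9, N5, N1, C6 and C8. C9 now has four neighbours: the vinyl group, the ester group, N5 and C8. C9-N5 drops to a single bond. C8-C6, a triple bond on the left, is a double bond on the right, and N5-N1 is drawn double on both sides.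

The step drawn here, read from left to right, is a 1,3-dipolar cycloaddition of a diazo compound to an alkyne.

The saddle point and the minima on both sides were optimised at B3LYP-D3(BJ)/def2-SVP in the gas phase. Every other level is a single point on those geometries. At the saddle point, the reacting atoms form a ring of five atoms.

Three things are open. What does going to each of the other levels do to the barrier? What does each level give for the barrier itself? And what becomes of the reaction energy?

A convention comes in here: unless something else is named, barriers are counted from the separated molecules and given in electronic energy, in the gas phase, at B3LYP-D3(BJ)/def2-SVP.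

Start with the shifts. Set against B3LYP-D3(BJ)/def2-SVP, B3LYP/6-31G(d)//B3LYP-D3(BJ)/def2-SVP raises the barrier, counted from the separated molecules, by 7.0 kcal/mol; both barriers are in electronic energy in the gas phase. Now the remaining level: set against B3LYP-D3(BJ)/def2-SVP, ωB97X-D/6-311+G(d,p)//B3LYP-D3(BJ)/def2-SVP raises the barrier, counted from the separated molecules, by 5.4 kcal/mol; both barriers are in electronic energy in the gas phase.

Next, the barriers themselves. Level after level on the same structures (the saddle point and the minima on both sides, from B3LYP-D3(BJ)/def2-SVP), the barrier in electronic energy above the separated molecules in the gas phase reads 16.7 kcal/mol at B3LYP-D3(BJ)/def2-SVP, 23.7 kcal/mol at B3LYP/6-31G(d) and 22.1 kcal/mol at ωB97X-D/6-311+G(d,p).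

Now the reaction energies, in the same order of levels. The calculation on the optimised minima brings a reaction energy that comes to -45.9 kcal/mol in electronic energy between the separate, relaxed molecules of the two sides at B3LYP-D3(BJ)/def2-SVP in the gas phase. Next comes a reaction energy that comes to -40.5 kcal/mol in electronic energy between the separate, relaxed molecules of the two sides at B3LYP/6-31G(d)//B3LYP-D3(BJ)/def2-SVP in the gas phase. The remaining level gives a reaction energy that comes to -49.4 kcal/mol in electronic energy between the separate, relaxed molecules of the two sides at ωB97X-D/6-311+G(d,p)//B3LYP-D3(BJ)/def2-SVP in the gas phase.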